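The question is how high the barrier for the silyl shift in `C/[C:1](=[CH:2]/[C:8](=[O:4])C(F)(F)F)[O:5][Si:6](C)(C)C` is, and which number that word stands for. C1 carries a methyl group and O5, and O5 carries the trimethylsilyl group. C2 joins C1 to C8, which carries the trifluoromethyl group and the carbonyl oxygen O4. In the step O4-Si6 forms and O5-Si6 breaks. C8-C2 rises to a double bond and C1-O5 rises to a double bond, while O4-C8 drops to a single bond and C2-C1 drops to a single bond.

The forecaster pictured silicon bound to both oxygens at once and five-coordinate. It reasoned that the shift should go readily, since the incoming oxygen should already lie close to silicon. It thought that silicon should accept a fifth ligand readily. It expected one oxygen-silicon bond to be replaced in concert by another of the same kind. For the energy balance, the forecaster argued that the trifluoromethyl group should destabilize an adjacent carbonyl. It thought that the methyl group should be comfortable next to a ketone. It expected the step to run downhill.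

For the figures that follow, the level is ωB97M-V/def2-TZVP//B3LYP-D3(BJ)/def2-SVP in the gas phase and the energies are given in electronic energy, unless something else is named; a barrier is counted from the reactant at its lowest located minimum. The calculation gives the shift a barrier of 11.8 kcal/mol in electronic energy above the reactant at its lowest located minimum at ωB97M-V/def2-TZVP//B3LYP-D3(BJ)/def2-SVP in the gas phase. The blind forecast of 19.0 kcal/mol for the barrier in electronic energy above the reactant at its lowest located minimum at ωB97M-V/def2-TZVP//B3LYP-D3(BJ)/def2-SVP in the gas phase lies 7.2 kcal/mol over the calculated value.

The same saddle point can now be quoted in other kinds of energy. Including zero-point energy yields a barrier of 11.9 kcal/mol in electronic energy with zero-point energy above the reactant at its lowest located minimum at ωB97M-V/def2-TZVP//B3LYP-D3(BJ)/def2-SVP in the gas phase. Enthalpy yields a barrier of 11.1 kcal/mol in enthalpy above the reactant at its lowest located minimum at ωB97M-V/def2-TZVP//B3LYP-D3(BJ)/def2-SVP in the gas phase. The harmonic free energy comes out as a barrier of 14.3 kcal/mol in free energy (harmonic, 1 atm) above the reactant at its lowest located minimum at ωB97M-V/def2-TZVP//B3LYP-D3(BJ)/def2-SVP in the gas phase. Treating the low modes after Grimme yields a barrier of 13.4 kcal/mol in free energy (low modes after Grimme, 1 atm) above the reactant at its lowest located minimum at ωB97M-V/def2-TZVP//B3LYP-D3(BJ)/def2-SVP in the gas phase.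

A standard state is the fixed reference to which a free energy refers each species, and for a dissolved species that reference is a concentration. On the concentration reference, the harmonic treatment yields a barrier of 14.3 kcal/mol in free energy (harmonic, 1 M) above the reactant at its lowest located minimum at ωB97M-V/def2-TZVP//B3LYP-D3(BJ)/def2-SVP in the gas phase. The treatment of low modes after Grimme then stands at a barrier of 13.4 kcal/mol in free energy (low modes after Grimme, 1 M) above the reactant at its lowest located minimum at ωB97M-V/def2-TZVP//B3LYP-D3(BJ)/def2-SVP in the gas phase.

For the step as a whole, the computed balance is a reaction energy in electronic energy between the separate, relaxed molecules of the two sides at ωB97M-V/def2-TZVP//B3LYP-D3(BJ)/def2-SVP in the gas phase that comes to -1.5 kcal/mol. The blind forecast of -3.0 kcal/mol for the reaction energy in electronic energy between the separate, relaxed molecules of the two sides at ωB97M-V/def2-TZVP//B3LYP-D3(BJ)/def2-SVP in the gas phase lies 1.5 kcal/mol under the calculated value and counts as a hit.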